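The bonds to be made in `C[CH:7]=[N+:9]=[N-:4].C[C:2](CO)=[CH2:8]>>C[C@@H:7]1[N:9]=[N:4][C@@:2](C)(CO)[CH2:8]1` are C7-C8 and N4-C2. On the left, C7 of the diazo compound carries a methyl group and one hydrogen; it is joined to N9, which is joined in turn to the terminal N4. In the alkene, C2 carries a methyl group and a hydroxymethyl group and is doubly bonded to the methylene end C8. No bond is drawn as breaking outright: C7-N9 drops to a single bond, and C8-C2 drops to a single bond. C7, N9, N4, C2 and C8 make up a five-membered ring in the product, and C7 and C2 are stereocentres there as drawn.

As drawn, from left to right, this step is a 1,3-dipolar cycloaddition of a diazo compound to an alkene.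

The saddle point and the minima on both sides were optimised at B3LYP-D3(BJ)/def2-SVP, and at that saddle point the reacting atoms form a ring of five atoms. Every other level named below is a single point on these geometries. How high is the barrier at the geometry's own level? What does each other level give for this same saddle point, and how large is the shift against the first number?

What follows is electronic energy at B3LYP-D3(BJ)/def2-SVP in the gas phase, with each barrier counted from the separated molecules, wherever nothing else is named. For the step itself, the calculation arrives at a 10.9 kcal/mol barrier at B3LYP-D3(BJ)/def2-SVP in the gas phase, in electronic energy, above the separated molecules. The overall balance of the step is a -38.9 kcal/mol reaction energy at B3LYP-D3(BJ)/def2-SVP in the gas phase, in electronic energy, between the separate, relaxed molecules of the two sides.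

The next level shares its basis set with the geometry's own level. Here the saddle point carries an 18.0 kcal/mol barrier at B3LYP/def2-SVP//B3LYP-D3(BJ)/def2-SVP in the gas phase, in electronic energy, above the separated molecules. The balance of the step comes out as a -31.8 kcal/mol reaction energy at B3LYP/def2-SVP//B3LYP-D3(BJ)/def2-SVP in the gas phase, in electronic energy, between the separate, relaxed molecules of the two sides. Set side by side, from B3LYP-D3(BJ)/def2-SVP to B3LYP/def2-SVP//B3LYP-D3(BJ)/def2-SVP the barrier, counted from the separated molecules, rises by 7.1 kcal/mol; both barriers are in electronic energy in the gas phase.

Another functional with another basis set comes next. The saddle point now stands at a 12.1 kcal/mol barrier at M06-2X/6-31G(d)//B3LYP-D3(BJ)/def2-SVP in the gas phase, in electronic energy, above the separated molecules. For the two sides, the computed balance is a -48.6 kcal/mol reaction energy at M06-2X/6-31G(d)//B3LYP-D3(BJ)/def2-SVP in the gas phase, in electronic energy, between the separate, relaxed molecules of the two sides. From B3LYP-D3(BJ)/def2-SVP to M06-2X/6-31G(d)//B3LYP-D3(BJ)/def2-SVP the barrier, counted from the separated molecules, rises by 1.2 kcal/mol; both barriers are in electronic energy in the gas phase.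

Two further levels remain, each with a functional and a basis set of its own. The first of them assigns the step a 13.8 kcal/mol barrier at ωB97X-D/6-311+G(d,p)//B3LYP-D3(BJ)/def2-SVP in the gas phase, in electronic energy, above the separated molecules. Its balance for the step is a -45.1 kcal/mol reaction energy at ωB97X-D/6-311+G(d,p)//B3LYP-D3(BJ)/def2-SVP in the gas phase, in electronic energy, between the separate, relaxed molecules of the two sides. From B3LYP-D3(BJ)/def2-SVP to ωB97X-D/6-311+G(d,p)//B3LYP-D3(BJ)/def2-SVP the barrier, counted from the separated molecules, rises by 2.9 kcal/mol; both barriers are in electronic energy in the gas phase.

The second of them assigns the step a 14.1 kcal/mol barrier at ωB97M-V/def2-TZVP//B3LYP-D3(BJ)/def2-SVP in the gas phase, in electronic energy, above the separated molecules. Its balance for the step is a -45.2 kcal/mol reaction energy at ωB97M-V/def2-TZVP//B3LYP-D3(BJ)/def2-SVP in the gas phase, in electronic energy, between the separate, relaxed molecules of the two sides. From B3LYP-D3(BJ)/def2-SVP to ωB97M-V/def2-TZVP//B3LYP-D3(BJ)/def2-SVP the barrier, counted from the separated molecules, rises by 3.2 kcal/mol; both barriers are in electronic energy in the gas phase.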